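The reaction `CC(C)Cc1ccc(-[c:9]2[n:7][s:4][c:6](=O)[o:1]2)cc1>>CC(C)Cc1ccc([C:9]#[N+:7][S-:4])cc1.O=[C:6]=[O:1]` starts from a five-membered ring with a para-isobutylphenyl group on C9 and an exocyclic carbonyl oxygen on C6. The step drawn here, read from left to right, is a loss of carbon dioxide from a 1,3,4-oxathiazol-2-one to a nitrile sulfide.

The ring of the reactant `CC(C)Cc1ccc(-[c:9]2[n:7][s:4][c:6](=O)[o:1]2)cc1` runs through C9, N7, S4, C6 and O1 and closes back to C9. C9 is bonded to N7, to O1 and to a carbon of the benzene ring. N7 links C9 to S4 and carries no substituent. S4 also carries no substituent and links N7 to C6. C6 is the carbonyl carbon: it bears the exocyclic oxygen and is joined to S4 and O1. O1 bridges C6 and C9. On the benzene ring, the isobutyl group stands para to the bond to C9, and its methylene group joins the benzene ring to the branched carbon. This isobutyl group lies outside the bonds that change.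

Two ring bonds break, C9-O1 and S4-C6. O1 and C6 lie between these two breaks and leave with the exocyclic oxygen as one fragment. C6-O1 rises to a double bond, and C9-N7 rises to a triple bond. The nitrogen-sulfur bond is present on both sides of the reaction. The open-chain product `CC(C)Cc1ccc([C:9]#[N+:7][S-:4])cc1` has the aryl group on C9, a triple bond from C9 to N7, a formal positive charge on N7 and a formal negative charge on the terminal S4. In `O=[C:6]=[O:1]`, C6 bears two double bonds to oxygen.

Gas phase, electronic energies, barriers from the reactant at its lowest located minimum; the geometries come from B3LYP-D3(BJ)/def2-SVP.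

This step's barrier is 33.5 kcal/mol at B3LYP-D3(BJ)/def2-SVP and 32.8 kcal/mol at B3LYP-D3(BJ)/def2-TZVP: it moves by -0.7 kcal/mol.

Eight of ten of the 97 steps of its class computed alike show a move between -0.8 kcal/mol and -0.3 kcal/mol, with a median of -0.6 kcal/mol: this step lies inside that span.

In eight of ten or more of these steps the class's median, added to the barrier at B3LYP-D3(BJ)/def2-SVP, gave the barrier at B3LYP-D3(BJ)/def2-TZVP to within 0.3 kcal/mol: on a next step of the class computed alike allow for that much.

For this step the sum is 32.9 kcal/mol and the barrier at B3LYP-D3(BJ)/def2-TZVP 32.8 kcal/mol: 0.1 kcal/mol apart, within the allowance. This step's barrier is better taken from ωB97M-V/def2-TZVP, which on the same geometries gives 41.0 kcal/mol.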